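`[CH2:6]1[N:3]([C:1]([N:2]([CH2:5]c2n(cnc2)C)[CH2:7]c2ccc(C#N)cc2)=[O:4])CC(c2c3ccccc3ccc2)=C(C1)C#N`

We begin with the rings: a methylimidazole, a cyanobenzene, a naphthalene and an unsaturated nitrogen ring that carries the naphthalene and a nitrile on its alkene carbons. The imidazole hangs from N2 by C5, the cyanobenzene hangs from N2 by C7, and the carbonyl carbon C1 ties N2 to the ring nitrogen N3.

`[CH2:6]1[N:3]([C:1]([N:2]([CH2:5]c2n(cnc2)C)[CH2:7]c2ccc(C#N)cc2)=[O:4])CC(c2c3ccccc3ccc2)=C(C1)C#N`

We mark C1-N2 as the moving part and turn it. The step is a rotation around the carbon-nitrogen bond in a urea. C7 and C5 trade places: C7 is on the side of O4 in the first minimum, C5 in the second minimum. Behind both geometries and energies stands OrbMol v2, which is a neural network potential.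

A forecaster received the drawing, the type of step and a note on the start, and no number. The forecaster reasoned that N2 and N3 shared the carbonyl, and that crowding between the groups on N2 and the ring carbons on N3, C6 above all, twisted the urea at the start, which placed the barrier well below that of an ordinary amide. At the saddle, the thinking ran, N2 pyramidalised and withdrew its lone pair from the carbonyl, while N3 donated harder and won back part of the lost resonance. The gas-phase setting offered no polar stabilisation of the ground state, which also kept the barrier down. Both exchanging arms were arylmethyl groups of like size, so the forecaster left only weak contacts and dipole alignment to separate end from start, and judged the start the slightly better conformer. Lost conjugation at the saddle was taken to stretch the axis toward a single bond.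

Now the calculation. Gas-phase electronic energy is meant, counted from the starting minimum. The turn meets a barrier of 8.0 kcal/mol. The path began from a single initial conformer. The guess for the barrier, 9.0 kcal/mol, turned out 1.0 kcal/mol too high. From the far side we read a barrier of 9.1 kcal/mol for the way back. Counted from the start, the final form is 1.1 kcal/mol lower. For end minus start the forecast was 0.5 kcal/mol, 1.6 kcal/mol too high.

We put the geometry on the board. C1-N2 stands at 1.42 Å in the transition state, against 1.37 Å in the first minimum and 1.38 Å in the second minimum. For the axis at the transition state the guess was 1.44 Å, 0.02 Å too long. At the saddle point the dihedral angle O4-C1-N2-C5 comes to 89°; it is about 160° in the first minimum and about 20° in the second minimum. The torsion angle O4-C1-N2-C7 passes from about -15° through -77° in the transition structure to about -140°. The total of the bond angles around N2 goes from 360° in the first minimum to about 360° in the transition structure and to 357° in the second minimum. N2 stays nearly flat at this saddle, so the guess that it would pyramidalise did not hold. Just one of the two paths over the top was computed. We finish at the other urea nitrogen. C1-N3 comes to 1.36 Å in the transition structure, against 1.41 Å in the first minimum and 1.39 Å in the second minimum. The departure from flat about C1-N3 reads about 0° in the transition state, against about 20° in the first minimum and about 10° in the second minimum. OrbMol v2 mimics ωB97M-V in def2-TZVPD.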